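The first thought on seeing this drawing goes to the ring carbon that bears the chlorine: `C1CC(CCN1S(c1c(n[c:2]([Cl:8])s1)C1CC1)(=O)=O)N1CCC(CC1)C.c1ccc[n-:4]1>>C1C(C1)c1c(s[c:2](-[n:4]2cccc2)n1)S(=O)(N1CCC(CC1)N1CCC(CC1)C)=O.[Cl-:8]`. The drawing shows an attack by an anionic nucleophile on a halogen-bearing aromatic carbon. The substrate carries Cl8 on C2 of a five-membered ring with one sulfur and one nitrogen. A sulfonyl group stands on the ring carbon next to the sulfur, and a cyclopropyl group stands on the ring carbon next to the nitrogen. The pyrrolide carries its negative charge on N4. Two bonds change between the two sides: C2-N4 forms and C2-Cl8 breaks.

The forecaster reasoned that C2 was the most electrophilic ring position because it sat between the ring sulfur and the ring nitrogen. It reasoned that the ring nitrogen could take up negative charge as the pyrrolide added. The forecaster argued that the sulfonyl group would pull further density out of the ring. The forecaster expected this activated ring to lower the barrier. The forecaster judged that the pyrrolide would have to give up some of its delocalised charge to bond. It also expected the loss of ion-dipole binding between the partners in the gas phase to raise the barrier. With chlorine leaving from a five-membered ring, any addition adduct should be very shallow. The forecaster pictured one concerted transition state with C2-N4 nearly formed and C2-Cl8 clearly stretched. The forecaster concluded with one figure for the barrier and one length for each bond.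

Now for the calculation. The source of the energies and structures is a neural network potential, OrbMol v2. Throughout, gas-phase free energy (low modes treated after Grimme, at 298 K and 1 atm) is meant, counted from the complex of the two partners. Across the whole step the calculation shows a reaction energy that comes to -34.0 kcal/mol from the first minimum to the last, where the products remain together as one complex. The climb to the saddle point comes out as a barrier of 5.7 kcal/mol. The blind guess of 13.0 kcal/mol for the barrier ended up 7.3 kcal/mol too high. A single conformer and arrangement of the partners was followed, and a lower one is not ruled out.

Next, the saddle point itself. GFN2-xTB supplied both the charges and the Wiberg bond orders. The pyrrolide has given up electron density at the transition state, and the substrate has taken up electron density at the saddle point. The two changing bonds show a bond order of 0.30 for C2-N4 at the saddle and a bond order of 0.97 for C2-Cl8.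

Now the lengths. In the product the new bond appears as C2-N4 measuring 1.38 Å at the product end, and the computed saddle point has a C2-N4 length of 2.13 Å in the transition structure. The forecast of 1.90 Å for C2-N4 proved 0.23 Å too short. The reactant shows C2-Cl8 measuring 1.71 Å at the reactant end, and the saddle point shows a C2-Cl8 separation of 1.74 Å at the saddle. The forecast of 2.00 Å for C2-Cl8 ended up 0.26 Å too long. The potential was trained to match ωB97M-V in def2-TZVPD. To match DFT on like steps, the energy of the saddle point was lowered by three tenths of a kcal/mol.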